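Look at the reactant, `CN1C[CH2:8][C:7]1(C)[C-:4]=[NH2+:1]`, and read off what sits around the reacting atoms. C7 is a ring carbon of a four-membered ring. It carries a methyl group, it is bonded to the ring nitrogen that bears a methyl group of its own, and it is bonded to the ring methylene C8. Outside the ring, C7 holds C4, drawn with a negative charge and a double bond to N1, which is drawn with a positive charge and two hydrogens.

Now look at the product, `CN1C[CH2:8][C:4]([NH2:1])=[C:7]1C`. What has changed? The ring has five members. C8-C7 breaks and C8-C4 forms, so the methylene C8 has moved from C7 to its neighbour C4, and C4 has become a ring atom. In the drawing C4-N1 drops to a single bond, and C7-C4 rises to a double bond. The formal charges are gone.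

Which atoms take part at the saddle point? C8, C7 and C4, and there they form a ring of three atoms.

You now have two questions. How high is the climb to that saddle point, and how much does the number move when the level changes? Before any number, the convention: energies are given in electronic energy at B3LYP-D3(BJ)/def2-SVP in the gas phase, unless something else is named, and a barrier is counted from the minimum at the reactant end of the path.

The saddle point and the minima on both sides were optimised at B3LYP-D3(BJ)/def2-SVP, and every other level is a single point on those geometries. For the climb the calculation says that on the geometries optimised at B3LYP-D3(BJ)/def2-SVP, the saddle point's and those of the minima on both sides, the barrier in electronic energy above the minimum at the reactant end of the path in the gas phase comes to 29.5 kcal/mol at B3LYP-D3(BJ)/def2-SVP, 29.3 kcal/mol at B3LYP/def2-SVP, 29.8 kcal/mol at M06-2X/def2-TZVP and 30.5 kcal/mol at ωB97M-V/def2-TZVP.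

Take the other levels one after another. For the closest relative by name, set against B3LYP-D3(BJ)/def2-SVP, B3LYP/def2-SVP//B3LYP-D3(BJ)/def2-SVP moves the barrier, counted from the minimum at the reactant end of the path, by 0.2 kcal/mol, which counts as about the same, both in electronic energy in the gas phase. Next, set against B3LYP-D3(BJ)/def2-SVP, M06-2X/def2-TZVP//B3LYP-D3(BJ)/def2-SVP moves the barrier, counted from the minimum at the reactant end of the path, by 0.3 kcal/mol, which counts as about the same, both in electronic energy in the gas phase. Then, set against B3LYP-D3(BJ)/def2-SVP, ωB97M-V/def2-TZVP//B3LYP-D3(BJ)/def2-SVP moves the barrier, counted from the minimum at the reactant end of the path, by 1.0 kcal/mol, which counts as about the same, both in electronic energy in the gas phase.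

And where does the path end? At the geometry's own level the calculation gives a reaction energy in electronic energy between the minima at the two ends of the path at B3LYP-D3(BJ)/def2-SVP in the gas phase that comes to -54.6 kcal/mol. The next level yields a reaction energy in electronic energy between the minima at the two ends of the path at B3LYP/def2-SVP//B3LYP-D3(BJ)/def2-SVP in the gas phase that comes to -55.1 kcal/mol. After that comes a reaction energy in electronic energy between the minima at the two ends of the path at M06-2X/def2-TZVP//B3LYP-D3(BJ)/def2-SVP in the gas phase that comes to -53.6 kcal/mol. The last one in the row gives a reaction energy in electronic energy between the minima at the two ends of the path at ωB97M-V/def2-TZVP//B3LYP-D3(BJ)/def2-SVP in the gas phase that comes to -51.6 kcal/mol.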